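How far along its path does the saddle point of this step lie, and does the step go with the others of its class: `Cc1ccc([N+:4]([CH-:7][C:6](C)=[CH2:5])=[CH2:8])cc1>>Cc1ccc([N:4]2[CH:7]=[C:6](C)[CH2:5][CH2:8]2)cc1`?

Let us start with what sits on and next to the reacting atoms, reading only the drawing. The new bond joins C8 and C5, and each of these is a bare methylene end, with two hydrogens and no other group. Next to C5 stands C6, which carries a methyl group. Next to C8 stands N4, which carries a benzene ring, and that ring has a methyl group para to the nitrogen. The remaining atom of the chain, C7, has one hydrogen and no other substituent. Read from one end, the reactant is an open chain of five atoms: C8, N4, C7, C6, C5. N4 bears a formal positive charge and is double-bonded to C8. C7 bears a formal negative charge and sits between N4 and C6. C6 is double-bonded to C5.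

As drawn, from left to right, this step is a 1,5-electrocyclisation of a C-vinyl azomethine ylide.

Now go through the bonds from the reactant to the product. The two ends of the chain meet, so C8-C5 forms, and this is the one new bond in the drawing. The three atoms between the two ends stay in the chain, and none of them takes part in the new bond. The product has a ring of five members, one nitrogen and four carbons. C6-C5 drops to a single bond. C7-C6 rises to a double bond. N4-C8 drops to a single bond. No bond breaks outright in the drawing: every other change is one between single and double. The drawn product carries no formal charges, so the positive charge on N4 and the negative charge on C7 are both gone. The methyl group stays on C6, now a ring atom at the double bond, and C7 keeps its hydrogen. The benzene ring stays on N4, which is the ring nitrogen of the product, bonded to C7 and C8. C5 and C8 are the two methylene groups of the ring, now bonded to each other.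

Counted from the minimum at the reactant end of the path, the energies are electronic, at B3LYP-D3(BJ)/def2-SVP in the gas phase; how far a bond has come is measured by the share made of its change in Wiberg bond order from end to end of the path. This step's barrier is 8.3 kcal/mol and its reaction energy -44.6 kcal/mol. At the saddle point C8-C5 measures 2.51 Å (bond order 0.42). 31%: so far the forming bond has come at the saddle point; over 104 steps of the class, computed alike, the median is 31%, and the middle eight tenths run from 30% to 33%: this step lies at that median. Up to a reaction energy of -41.0 kcal/mol, their median, these steps make up the more downhill half, with saddle points at a median of 31%; the other half at 32%: within a point of each other: in this class the two halves do not part; this step is of the more downhill half. The 167 classes computed alike, cut in three by their median reaction energies: in the most downhill third (-107.9 kcal/mol to -35.0 kcal/mol) the classes' saddle points lie at a median of 26%, in the middle third at 39%, in the third at the uphill end (-7.8 kcal/mol to +38.4 kcal/mol) at 51%; this step's class, at -41.0 kcal/mol, is of the first third; for related steps textbooks know this direction, the more downhill the earlier the saddle point, as the Hammond postulate. On a next step of this step's class allow for 2 points to either side of the class's median: eight of ten or more of its steps lie within that.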